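`CO[C@:9]12[CH:5]=[CH:7][C@H:11]([C:4](=O)[O:1]1)[C:10](C(F)(F)F)=[CH:2]2>>CO[c:9]1[cH:5][cH:7][cH:11][c:10](C(F)(F)F)[cH:2]1.O=[C:4]=[O:1]`

`O=[C:4]1[C@@H:11]2[CH:7]=[CH:5][C@:9](C(F)(F)F)([O:1]1)[CH:2]=[C:10]2C(F)(F)F>>O=[C:4]=[O:1].FC(F)(F)[c:9]1[cH:5][cH:7][cH:11][c:10](C(F)(F)F)[cH:2]1`

Read from left to right, both reactions drawn here are of one class: each is a retro-Diels-Alder loss of carbon dioxide from the bicyclic adduct of a 2-pyrone and an alkyne.

The two structures differ in one group, the substituent on C9: a methoxy group in the methoxy member, a trifluoromethyl group in the trifluoromethyl member. The rest of the drawing is common to both. Each reactant is a bridged bicycle with its bridgeheads at C9 and C11. Three bridges of two atoms join them: C5 and C7, linked by a double bond; C2 and C10, also linked by a double bond; and the lactone bridge of O1 and C4, in which C4 carries a carbonyl oxygen. A trifluoromethyl group present in both members stands on C10. The carbocyclic ring of each adduct has six atoms.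

In both reactions C11-C4 and C9-O1 break, and the drawing shows no new bond between atoms that were apart. The varied group sits directly on C9, an atom that loses a bond. C10 is next to C11, the other atom that loses a bond. The O1 and C4 bridge departs as carbon dioxide, and O1-C4 rises to a double bond. The ring carbons C9, C5, C7, C11, C10 and C2 remain as a benzene ring, the second product. It carries the varied group on C9 and the trifluoromethyl group on C10, with C2 the ring carbon between them.

Either member's barrier starts from the reactant at its lowest located minimum; electronic energy and the gas phase apply to every barrier here; two barriers that lie 1.0 kcal/mol or less apart count as too close to call; the energies at both levels rest on the geometries optimised at B3LYP-D3(BJ)/def2-SVP.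

At B3LYP-D3(BJ)/def2-SVP the barrier is 7.2 kcal/mol for the methoxy member and 16.3 kcal/mol for the trifluoromethyl member: the methoxy member has the lower barrier, by 9.1 kcal/mol.

At B3LYP-D3(BJ)/def2-TZVP one finds a barrier of 5.9 kcal/mol for the methoxy member and of 15.0 kcal/mol for the trifluoromethyl member: the two lie 9.1 kcal/mol apart, and the methoxy member has the lower barrier.

With the change of level the methoxy member's barrier moves by -1.3 kcal/mol and the trifluoromethyl member's by -1.3 kcal/mol; the gap, the trifluoromethyl member's barrier less the methoxy member's, stays at +9.1 kcal/mol: unchanged to the tenth.

For the 329 pairs counted in this class, which 247 reactions make up, by size, the median move is 1.6 kcal/mol for a barrier and 0.2 kcal/mol for a gap, and eight gaps of ten move by 0.3 kcal/mol or less; where the gap is called at B3LYP-D3(BJ)/def2-SVP, in 129 pairs, the order holds at B3LYP-D3(BJ)/def2-TZVP in 111, turns in none and is too close to call in 18; the class's count takes in this pair too.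

With a further pair of the class in view, the estimate of the gap at B3LYP-D3(BJ)/def2-TZVP is the gap at B3LYP-D3(BJ)/def2-SVP, to within 0.3 kcal/mol in eight cases of ten; a single barrier is another matter: its median move, 1.6 kcal/mol, is at least twice the gap's, 0.2 kcal/mol; these numbers leave aside how near either level comes to the truth.

This pair's gap moves by 0.0 kcal/mol, within the allowance of 0.3 kcal/mol; the pair's order holds: the methoxy member has the lower barrier at B3LYP-D3(BJ)/def2-SVP and at B3LYP-D3(BJ)/def2-TZVP.

How often such an estimate holds was counted on some computed cases of the class; for further cases it may hold less often.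

The barriers are better taken from ωB97M-V/def2-TZVP, which on the same geometries gives 11.6 kcal/mol for the methoxy member and 22.0 kcal/mol for the trifluoromethyl member.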